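How does the ether on the left of this reaction turn into the ketone on the right, and how high is the climb?

Let us start by reading the groups off the drawing, `CC(C)C[C:9]#[C:5][CH2:4][O:8][C:3](C)=[CH2:2]>>CC(C)C[C:9]([CH2:2][C:3](C)=[O:8])=[C:5]=[CH2:4]`. C9 carries the isobutyl group and is joined to C5 by the triple bond. C5 is bonded to C4, a methylene that is bonded in turn to the ether oxygen O8. On its other side O8 is bonded to C3, which bears a methyl group and a double bond to the methylene end C2. In the drawn product, C3 is the ketone carbon, and C9, C5 and C4 make up the allene.

So C2-C9 forms and O8-C4 breaks. In the same step, C3-O8 rises to a double bond, C4-C5 rises to a double bond, C5-C9 drops to a double bond and C2-C3 drops to a single bond. As drawn, from left to right, this step is a propargyl Claisen-type [3,3]-sigmatropic rearrangement to an allene.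

Before any calculation, here is what one would expect from these structures. The forecaster reasoned that the reacting atoms would shift in one cyclic process with no intermediate, and it concluded that the path would run in a single stage. The forecaster argued that the gain from forming a carbonyl would pull the saddle only slightly toward the reactant side, and it judged that the transition state would be central. The forecaster reasoned that the oxygen lone pair would ease the cleavage and that C3 could carry positive character, so O8-C4 should change before C2-C9. The forecaster expected an ordinary thermal barrier, since neither the alkyl group on C9 nor the methyl group on C3 should activate the step strongly.

Now the calculation. What follows is electronic energy at B3LYP-D3(BJ)/def2-SVP in the gas phase, with each barrier counted from the minimum at the reactant end of the path, wherever nothing else is named. Charges are IAO charges and bond orders are Wiberg bond orders in the IAO basis.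

Watch C2-C9 and O8-C4: 4% into the stretch of the path in which the bonds change, the electronic energy at B3LYP-D3(BJ)/def2-SVP in the gas phase stands at 13.7 kcal/mol above the minimum at the reactant end of the path; C2-C9 is 2.59 Å long (bond order 0.05), O8-C4 is 1.47 Å long (0.87).

Where does the transition state lie? The transition state comes at 40% of the stretch of the path in which the bonds change. The blind forecast that the transition state would be central does not hold: judged by how far the bond changes have come, the transition state is early.

How high is the climb? The calculation gives a 29.4 kcal/mol barrier at ωB97M-V/def2-TZVP//B3LYP-D3(BJ)/def2-SVP in the gas phase, in electronic energy, above the minimum at the reactant end of the path. Beside it stands a 25.0 kcal/mol barrier at B3LYP-D3(BJ)/def2-SVP in the gas phase, in electronic energy, above the minimum at the reactant end of the path. The blind forecast of 31.0 kcal/mol for the barrier in electronic energy above the minimum at the reactant end of the path at B3LYP-D3(BJ)/def2-SVP in the gas phase came out 6.0 kcal/mol too high.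

Do C2-C9 and O8-C4 change together or one after the other? The blind forecast that O8-C4 would change before C2-C9 along the path has the numbers leaning its way: they put O8-C4 ahead, though not by enough on every measure for a firm call. O8-C4 is half changed at 43% of the stretch of the path in which the bonds change, and C2-C9 is half changed at 51% of that stretch.

How many stages does the path have? The blind forecast that the path would run in one stage holds: the path has a single stage.

Past the saddle, look again at C2-C9 and O8-C4: 74% into the stretch of the path in which the bonds change, the electronic energy at B3LYP-D3(BJ)/def2-SVP in the gas phase stands at 8.5 kcal/mol above the minimum at the reactant end of the path; C2-C9 is 1.81 Å long (bond order 0.77), O8-C4 is 2.13 Å long (0.14).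

From the point at 74% of that stretch the energy has 32.3 kcal/mol yet to fall to the minimum at the product end of the path. The step as drawn has a reaction energy of -23.8 kcal/mol at B3LYP-D3(BJ)/def2-SVP in the gas phase, in electronic energy, between the minima at the two ends of the path.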